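Let us put the starting material on the board, `N#[C:4][c:1]1[cH:8][o:3][cH:7][cH:5]1`, and read it as drawn. It is a five-membered ring holding one oxygen, O3, and four carbons. C1 carries the cyano group through its carbon C4. On one side of C1 stands C8, which bears a hydrogen and is bonded to O3. On the other side of C1 stands C5, also with a hydrogen, and then C7, which is the second carbon bonded to O3.

Now the product, `N#[C:4][CH:8]=[C:1]=[CH:5][CH:7]=[O:3]`. The ring is gone and we have an open chain. The cyano group stands on C8 and C1 has two double bonds, one to each carbon neighbour. At the other end C7 and O3 make up an aldehyde group.

We can list what the drawing demands. C4-C1 breaks and C4-C8 forms, so the cyano group moves from one ring carbon to its neighbour. C8-O3 breaks, and that opens the ring. Those are one bond formed and two broken, all in the same step.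

The saddle point and the minima on both sides of it were optimised at B3LYP-D3(BJ)/def2-SVP in the gas phase. All other levels we have are single points on those structures. That leaves us with questions. How high is the barrier for a step that shifts a cyano group and opens the ring? What does each of the other levels say for this one saddle point? And what is the share of the dispersion term?

We need a convention before any energy goes on the board: what follows is electronic energy at B3LYP-D3(BJ)/def2-SVP in the gas phase wherever nothing else is named, with each barrier counted from the minimum at the reactant end of the path.

For the climb itself, keeping the structures of the saddle point and of the minima on both sides as B3LYP-D3(BJ)/def2-SVP gave them, the barrier in electronic energy above the minimum at the reactant end of the path in the gas phase is 87.1 kcal/mol at B3LYP-D3(BJ)/def2-SVP, 87.4 kcal/mol at B3LYP/def2-SVP, 86.3 kcal/mol at M06-2X/def2-TZVP and 84.6 kcal/mol at ωB97M-V/def2-TZVP.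

Next to the barriers we write the energy of the open chain against the ring. At the geometry's own level the calculation finds a reaction energy of 34.0 kcal/mol in electronic energy between the minima at the two ends of the path at B3LYP-D3(BJ)/def2-SVP in the gas phase. With the dispersion term left out we get a reaction energy of 33.1 kcal/mol in electronic energy between the minima at the two ends of the path at B3LYP/def2-SVP//B3LYP-D3(BJ)/def2-SVP in the gas phase. The third entry is a reaction energy of 35.8 kcal/mol in electronic energy between the minima at the two ends of the path at M06-2X/def2-TZVP//B3LYP-D3(BJ)/def2-SVP in the gas phase. The fourth is a reaction energy of 34.8 kcal/mol in electronic energy between the minima at the two ends of the path at ωB97M-V/def2-TZVP//B3LYP-D3(BJ)/def2-SVP in the gas phase.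

Now the shifts of the barrier, in the same order of levels. On the dispersion term, at B3LYP-D3(BJ)/def2-SVP, in electronic energy, the D3(BJ) dispersion term moves the barrier, counted from the minimum at the reactant end of the path, by 0.3 kcal/mol, which counts as about the same. Then, set against B3LYP-D3(BJ)/def2-SVP, M06-2X/def2-TZVP//B3LYP-D3(BJ)/def2-SVP moves the barrier, counted from the minimum at the reactant end of the path, by 0.8 kcal/mol, which counts as about the same, both in electronic energy in the gas phase. And for the remaining level, set against B3LYP-D3(BJ)/def2-SVP, ωB97M-V/def2-TZVP//B3LYP-D3(BJ)/def2-SVP lowers the barrier, counted from the minimum at the reactant end of the path, by 2.5 kcal/mol, both in electronic energy in the gas phase.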